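Let us start with what stands on the reacting atoms, and put the step as drawn on the board: `O=[N+]([O-])c1cccc([N:8]=[N+:3]=[N-:9])c1.COC(=O)C[C:6]#[CH:7]>>COC(=O)C[c:6]1[n:9][n:3][n:8](-c2cccc([N+](=O)[O-])c2)[cH:7]1`. The chain of three nitrogens hangs by N8 on a benzene ring, and that ring carries a nitro group meta to N8. N3, in the middle of the chain, has the formal positive charge, and N9, at its free end, has the formal negative one. On the other molecule, C6 and C7 are joined by a triple bond. C7 carries a hydrogen, and C6 carries a methylene group that leads on to the methyl ester. Neither the nitro group nor the ester group is bonded directly to a reacting atom: the methylene group stands between C6 and the ester carbonyl, and the benzene ring stands between N8 and the nitro group.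

Across the arrow, N8-C7 forms and N9-C6 forms. The ring in the drawn product has five members, three of them nitrogen. In that ring the aryl group stands on N8, beside C7, and the methylene group stands on C6, beside N9. N8 has three neighbours in the drawn product: N3, C7 and the ring carbon of the aryl group. As drawn, from left to right, this step is a 1,3-dipolar cycloaddition of an azide to an alkyne.

Two conventions go on the board now. Unless something else is named, an energy here is an electronic energy at B3LYP-D3(BJ)/def2-SVP in the gas phase and a barrier is counted from the complex of the two partners. Alongside that, the charges are IAO charges and the bond orders are of Wiberg's kind, in the IAO basis.

Our eyes stay on N8-C7 and N9-C6 as we walk along the path from the reactant end. At 24% of the stretch of the path in which the bonds change, the electronic energy at B3LYP-D3(BJ)/def2-SVP in the gas phase is 20.8 kcal/mol above the complex of the two partners, with N8-C7 at 2.30 Å (bond order 0.19), N9-C6 at 2.24 Å (0.22).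

Where does the transition state lie? The transition state lies at 32% of the stretch of the path in which the bonds change. How high does the path stand there? The calculation gives a barrier of 21.2 kcal/mol in electronic energy above the complex of the two partners at B3LYP-D3(BJ)/def2-SVP in the gas phase. Beside that number we write a barrier of 25.1 kcal/mol in electronic energy above the complex of the two partners at ωB97M-V/def2-TZVP//B3LYP-D3(BJ)/def2-SVP in the gas phase. How far have the two forming bonds come there? Early or late is judged here by the bond orders: on average the two forming bonds have come 22% of their way at the transition state (early under 40%, late over 60%), which makes it early; the place on the way, in per cent of the stretch, is a second measure. Looking along the whole path, the path has a single stage.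

Now N8-C7 and N9-C6 once more, on the other side of the transition state. At 74% of the stretch of the path in which the bonds change, the electronic energy at B3LYP-D3(BJ)/def2-SVP in the gas phase is 9.0 kcal/mol below the complex of the two partners, with N8-C7 at 1.82 Å (bond order 0.84), N9-C6 at 1.55 Å (1.01). At 74% of that stretch the path is not yet at its end: the energy there lies 56.4 kcal/mol above the minimum at the product end of the path. The step has a reaction energy that comes to -65.4 kcal/mol in electronic energy between the minima at the two ends of the path at B3LYP-D3(BJ)/def2-SVP in the gas phase.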